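We begin with the ring of atoms in which the bonds change, and for that we put the whole step on the board: `CC(=O)/[C:6](C)=[S+:1]/[O-:7].FC(F)(F)[C:5]#[C:2]C(F)(F)F>>CC(=O)[C@@:6]1(C)[S:1][O:7][C:2](C(F)(F)F)=[C:5]1C(F)(F)F`. At the saddle point the reacting atoms C6, S1, O7, C2 and C5 form a ring of five atoms. Let us read the drawing slowly. C6 carries a methyl group and an acetyl group, and each alkyne carbon, C2 and C5, carries a trifluoromethyl group. Two new bonds close the ring: C6-C5 forms and O7-C2 forms. In the same step C6-S1 drops to a single bond, and C5-C2, drawn as a triple bond on the left, is drawn as a double bond on the right.

The step drawn here, read from left to right, is a 1,3-dipolar cycloaddition of a sulfine (a thiocarbonyl oxide) to an alkyne. This sulfine has two forms, and this step starts from the one with the larger group on carbon across from the oxygen; its barrier and reaction energy count from that form alone.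

The saddle point and the minima on both sides are optimised at B3LYP-D3(BJ)/def2-SVP, and every other level is a single point on those geometries. So we have questions to put on the board. How high is the barrier at the level of the geometry? What does each other level give on those geometries? And how far does each value stand from the one we start with?

Let us fix our terms: the level is B3LYP-D3(BJ)/def2-SVP in the gas phase, the energies are given in electronic energy and a barrier is counted from the separated molecules, unless something else is named. We start with the level of the geometry, where the calculation gives a 7.3 kcal/mol barrier above the separated molecules, in electronic energy at B3LYP-D3(BJ)/def2-SVP in the gas phase. Now we change the basis set alone, and on those geometries we arrive at a 17.1 kcal/mol barrier above the separated molecules, in electronic energy at B3LYP-D3(BJ)/def2-TZVP//B3LYP-D3(BJ)/def2-SVP in the gas phase. A second functional on the basis set of the optimisation gives a 7.3 kcal/mol barrier above the separated molecules, in electronic energy at PBE0-D3(BJ)/def2-SVP//B3LYP-D3(BJ)/def2-SVP in the gas phase. That functional with the other basis set gives a 16.4 kcal/mol barrier above the separated molecules, in electronic energy at PBE0-D3(BJ)/def2-TZVP//B3LYP-D3(BJ)/def2-SVP in the gas phase. Two levels remain on our list. One of them gives a 17.3 kcal/mol barrier above the separated molecules, in electronic energy at ωB97M-V/def2-TZVP//B3LYP-D3(BJ)/def2-SVP in the gas phase. The last one gives a 14.7 kcal/mol barrier above the separated molecules, in electronic energy at ωB97X-D/6-311+G(d,p)//B3LYP-D3(BJ)/def2-SVP in the gas phase.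

What about the two ends of the step? We keep the same order of levels for the reaction energies. We begin with a reaction energy that comes to -67.6 kcal/mol between the separate, relaxed molecules of the two sides, in electronic energy at B3LYP-D3(BJ)/def2-SVP in the gas phase. Next on the board goes a reaction energy that comes to -47.3 kcal/mol between the separate, relaxed molecules of the two sides, in electronic energy at B3LYP-D3(BJ)/def2-TZVP//B3LYP-D3(BJ)/def2-SVP in the gas phase. With the second functional we write a reaction energy that comes to -74.6 kcal/mol between the separate, relaxed molecules of the two sides, in electronic energy at PBE0-D3(BJ)/def2-SVP//B3LYP-D3(BJ)/def2-SVP in the gas phase. Its partner on the other basis set gives a reaction energy that comes to -55.9 kcal/mol between the separate, relaxed molecules of the two sides, in electronic energy at PBE0-D3(BJ)/def2-TZVP//B3LYP-D3(BJ)/def2-SVP in the gas phase. The last two entries are a reaction energy that comes to -57.7 kcal/mol between the separate, relaxed molecules of the two sides, in electronic energy at ωB97M-V/def2-TZVP//B3LYP-D3(BJ)/def2-SVP in the gas phase and a reaction energy that comes to -63.8 kcal/mol between the separate, relaxed molecules of the two sides, in electronic energy at ωB97X-D/6-311+G(d,p)//B3LYP-D3(BJ)/def2-SVP in the gas phase.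

That leaves our last question, the distance of each barrier from the one at the level of the geometry, and we walk the list once again. In electronic energy in the gas phase, the change from B3LYP-D3(BJ)/def2-SVP to B3LYP-D3(BJ)/def2-TZVP//B3LYP-D3(BJ)/def2-SVP raises the barrier, counted from the separated molecules, by 9.8 kcal/mol. We turn to the second functional. In electronic energy in the gas phase, the change from B3LYP-D3(BJ)/def2-SVP to PBE0-D3(BJ)/def2-SVP//B3LYP-D3(BJ)/def2-SVP moves the barrier, counted from the separated molecules, by 0.0 kcal/mol: the two values count as about the same. Its other basis set comes next. In electronic energy in the gas phase, the change from B3LYP-D3(BJ)/def2-SVP to PBE0-D3(BJ)/def2-TZVP//B3LYP-D3(BJ)/def2-SVP raises the barrier, counted from the separated molecules, by 9.1 kcal/mol. Two entries are still open. In electronic energy in the gas phase, the change from B3LYP-D3(BJ)/def2-SVP to ωB97M-V/def2-TZVP//B3LYP-D3(BJ)/def2-SVP raises the barrier, counted from the separated molecules, by 10.0 kcal/mol. Our final line closes the list: in electronic energy in the gas phase, the change from B3LYP-D3(BJ)/def2-SVP to ωB97X-D/6-311+G(d,p)//B3LYP-D3(BJ)/def2-SVP raises the barrier, counted from the separated molecules, by 7.4 kcal/mol.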